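`[H]/N=[C:6]1/[N:2]=[C:3](OC)C[O:8]1`

A methoxy group sits on C3 and an exocyclic imino group on C6 in the step `[H]/N=[C:6]1/[N:2]=[C:3](OC)C[O:8]1>>CO[C:3]1([N:2]=[C:6]=N)C[O:8]1`. Steps of two public data sets, computed anew, with the same pattern of forming, breaking and order-changing bonds between the same elements make up its class.

What is the reactant? It is one neutral molecule built on a five-membered ring of C6, N2, C3, a methylene carbon and O8. C6 has three neighbours, all of them heteroatoms: N2 and O8 by single bonds, and the imino nitrogen, with its hydrogen, by a double bond. C3 has a double bond to N2, a single bond to the methoxy oxygen and a single bond to the methylene carbon. That methylene carbon links C3 to O8 on the short side of the ring.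

Is a partner involved? The step has none: one molecule becomes its isomer, and neither side carries a formal charge.

Which atoms react? C3, N2, C6 and O8 do. The methoxy group, the methylene carbon and the imino nitrogen stand beside them, and their own bonds stay as drawn.

Which bonds change? O8 is bonded to C6 in the reactant and to C3 in the product: C6-O8 breaks and C3-O8 forms. C3-N2 drops to a single bond, and C6-N2 rises to a double bond. At the saddle point the reacting atoms form a ring of four atoms.

What is new in the product? A three-membered ring of C3, the methylene carbon and O8 has replaced the five-membered ring. C3 now bears the methoxy group and an open chain that starts at N2, and C6, within that chain, has a double bond to each of its two nitrogens.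

Counted from the minimum at the reactant end of the path: electronic energies, gas phase, geometries from B3LYP-D3(BJ)/def2-SVP throughout. This step's barrier is 61.1 kcal/mol at B3LYP/def2-SVP and 60.6 kcal/mol at B3LYP-D3(BJ)/def2-SVP: it moves by -0.5 kcal/mol. The 72 steps of its class computed alike show -0.7 kcal/mol in the median for that change, eight of ten between -1.3 kcal/mol and -0.2 kcal/mol: this step lies inside that span. In eight of ten or more of these steps the class's median, added to the barrier at B3LYP/def2-SVP, gave the barrier at B3LYP-D3(BJ)/def2-SVP to within 0.6 kcal/mol: on a next step of the class computed alike allow for that much. On this step itself 61.1 kcal/mol with the median added gives 60.4 kcal/mol, 0.2 kcal/mol from the 60.6 kcal/mol at B3LYP-D3(BJ)/def2-SVP: within that allowance; with nothing added the two barriers lie 0.5 kcal/mol apart; this step is itself among the 72 steps counted.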